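In the reaction `CNC(=O)[C:5](=[CH2:6])/[CH:11]=[CH:9]\[CH:2]=[CH:4]/[CH3:10]>>CNC(=O)/[C:5]([CH3:6])=[CH:11]/[CH:9]=[CH:2]\[CH:4]=[CH2:10]`, H10-C10 breaks and H10-C6 forms, as H10 passes from one end of the chain to the other. The reactant is an open chain of seven carbons, running C6, C5, C11, C9, C2, C4, C10. C6 is a methylene end, and C10 is a methyl end that carries H10. C5, the carbon next to C6, bears the one substituent of the chain: a methylamide group, attached through its carbonyl carbon, with a methyl group and a hydrogen on its nitrogen. C11, C9, C2 and C4 each carry one hydrogen. The links between C9 and C11 and between C4 and C2 are drawn as double bonds in the Z form. C5-C6, C9-C11 and C4-C2 each drop to a single bond, while C10-C4, C2-C9 and C11-C5 each rise to a double bond. In the product, C6 is a methyl group on C5 and C10 is a methylene end; the new double bond between C11 and C5 is drawn in the E form, and that between C2 and C9 in the Z form.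

Of this reaction's class 38 reactions are computed by us and summarised on a card (the numbers of one class's reactions, counted together); each is, as drawn, a [1,7]-sigmatropic hydrogen shift; without exception they start from a hepta-1,3,5-triene; of each the card counts the path that forms the new double bonds in the (E) and (Z) forms. From one of the card's reactions to the next the group on the carbon next to the far end carbon of Z,Z-hepta-1,3,5-triene changes; nothing else that is drawn differs among them. Energies are electronic energies at ωB97M-V/def2-TZVP//B3LYP-D3(BJ)/def2-SVP in the gas phase; a barrier counts from the minimum at the reactant end of the path. Eight of ten barriers of the card lie between 22.1 kcal/mol and 24.2 kcal/mol; the median is 23.5 kcal/mol. For a member left out, the estimate by the others' median lies 0.9 kcal/mol from its calculated barrier on the mean; it comes within two kcal/mol for 97% of the members. Made without this reaction, the estimate is 23.4 kcal/mol. Computed, this reaction's barrier comes to 24.0 kcal/mol. Among the card's barriers this one lies inside the span that holds eight of ten. The estimate came out 0.6 kcal/mol too low, a miss smaller than the card's mean error of 0.9 kcal/mol. At the saddle point, for H10-C6 eight of ten of the card's reactions have 1.36 Å to 1.39 Å, the card estimates 1.37 Å, and the calculation gives 1.36 Å; for H10-C10 eight of ten of the card's reactions have 1.35 Å to 1.37 Å, the card estimates 1.36 Å, and the calculation gives 1.36 Å.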